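I start with the drawing: `C[C-:2](C)[N+:9]#[C:8]c1ccccc1.C[N:5]=[CH2:1]>>C[C:2]1(C)[N:9]=[C:8](c2ccccc2)[CH2:1][N:5]1C`. C2 carries two methyl groups and the formal negative charge. Beside it stands N9 with the formal positive charge, and N9 is joined to C8 by a triple bond. C8 carries the phenyl group. In the second molecule, N5 carries one methyl group and a double bond to C1. C1 is a bare methylene end with two hydrogens. The step drawn here, read from left to right, is a 1,3-dipolar cycloaddition of a nitrile ylide to an imine. Partner A is `C[C-:2](C)[N+:9]#[C:8]c1ccccc1`, which bears C2, C8 and N9, and partner B is `[CH2:1]=[N:5]C`, which bears C1 and N5.

I now list what has to change. Two bonds form: C8-C1 and C2-N5. I read the product next. It is drawn with a five-membered ring. It keeps the phenyl group on the ring carbon C8, both methyl groups on C2 and the methyl group on N5. C1-N5 drops to a single bond, and C8-N9 drops to a double bond. I write down my open questions. How far have the new bonds come at the saddle point? Which partner gives electrons? How high is the climb, and where does the step end?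

I take the geometry now. The optimised saddle point has a single imaginary frequency of 226i cm-1. It shows 2.28 Å for C8-C1 and 2.49 Å for C2-N5 at the transition state. I set the product beside it, with a C8-C1 distance of 1.51 Å at the product end of the path and a C2-N5 distance of 1.48 Å. I want bond orders beside the distances. The charges are IAO charges and the bond orders are of Wiberg's kind, in the IAO basis, at B3LYP-D3(BJ)/def2-SVP. The new bonds carry a bond order of 0.30 for C8-C1 at the transition state and a bond order of 0.17 for C2-N5. For the bonds already drawn, the structure has a bond order of 1.69 for C1-N5 and a bond order of 1.49 for C2-N9. On average the two forming bonds stand at 22% of their change in bond order. This is an early transition state.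

Is there a stop on the way? The path has a single stage.

Now the electrons. Partner A has given up 0.18 e of charge at the transition state, and partner B has taken up 0.18 e of charge at the transition state. I check the frontier orbitals on the same question: the gap from the HOMO of partner B to the LUMO of partner A at B3LYP-D3(BJ)/def2-SVP, 5.5 eV, is larger than the gap from the HOMO of partner A to the LUMO of partner B at B3LYP-D3(BJ)/def2-SVP, 4.8 eV.

Last comes the height. Unless the sentence names something else, read every energy as enthalpy at ωB97M-V/def2-TZVP on geometries from B3LYP-D3(BJ)/def2-SVP in the gas phase and every barrier as measured from the complex of the two partners. In the calculation the step has a barrier that comes to 6.5 kcal/mol in enthalpy above the complex of the two partners at ωB97M-V/def2-TZVP//B3LYP-D3(BJ)/def2-SVP in the gas phase. The computed path ends with a reaction energy of -62.6 kcal/mol in enthalpy between the minima at the two ends of the path at ωB97M-V/def2-TZVP//B3LYP-D3(BJ)/def2-SVP in the gas phase.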